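On seeing `[N:9](Cc1ccccc1)(C[C@H](C)Oc1cccc2ccc(N)nc21)CCC[CH2:6][Br:3]>>c1(C[N+:9]2(CCC[CH2:6]2)C[C@H](C)Oc2c3c(ccc2)ccc(N)n3)ccccc1.[Br-:3]`, the forecaster thought of charge: it reasoned that a neutral molecule gives a cation and an anion here. The step is a displacement of bromide by an amine of the same chain, which closes a ring. N9 bears a benzyl group, a chain of four carbons that carries Br3 on its terminal carbon C6, and a branched carbon chain that reaches an ether oxygen on a fused bicyclic ring with an amino group. In the drawn product, a five-membered ring holds a positively charged nitrogen, beside a bromide anion. N9-C6 forms and C6-Br3 breaks.

The forecaster reasoned that only the attraction between the nascent ammonium centre and the departing bromide would offset the cost of charge separation in the gas phase. It expected a late transition state, with much of the charge separated. Several features should ease the step: bromide as a good leaving group, C6 as a primary carbon, N9 as a fairly nucleophilic amine. The forecaster argued that the tether would spare the step a translational entropy penalty. Two features should work against it. The forecaster thought that a five-membered closure could not reach a linear arrangement of nitrogen, carbon and bromine, a mistaken worry, since with bromine outside the ring such a closure readily comes close to linear. It judged N9 a nucleophile burdened by two large substituents. The forecaster concluded that these points would give one figure for the free energy barrier. Since the transition state should be late, the forecaster expected a strongly stretched C6-Br3 bond, well beyond its normal length. It expected N9-C6 to be fairly short there, though clearly longer than the finished ammonium bond.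

OrbMol v2 (a neural network potential) gave the coordinates and energies. For the energies, barriers count from the minimum on the reactant side, as gas-phase free energy (Grimme's treatment of low modes, 298 K, 1 atm). The calculation arrives at a barrier of 19.3 kcal/mol. The blind guess of 24.0 kcal/mol for the barrier turned out 4.7 kcal/mol too high. The step as a whole carries a -5.8 kcal/mol reaction energy, between the two end minima, with the products together as an ion pair. Bond orders are Wiberg's, taken from GFN2-xTB. The saddle point shows an N9-C6 bond order of 0.29 at the transition state and a C6-Br3 bond order of 0.59. These bond orders put the transition state earlier than the forecaster expected. For the bond to bromine, the reactant has C6-Br3 at 1.96 Å at the path's reactant end. The computed saddle point has C6-Br3 at 2.43 Å in the transition structure. The forecast of 2.60 Å for C6-Br3 proved 0.17 Å too long. The product has N9-C6 at 1.51 Å in the path's last minimum. At the saddle point, the computed structure shows N9-C6 of length 2.11 Å at the saddle. The forecast of 2.05 Å for N9-C6 ended up 0.06 Å too short. The path started from a single starting conformer. The potential was fitted to ωB97M-V in def2-TZVPD.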